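Question: how does the rearrangement `Fc1cccc(/[CH:8]=[CH:2]\[CH2:5][O:9][CH:7]=[CH2:4])c1>>Fc1cccc([C@@H:8]([CH2:4][CH:7]=[O:9])[CH:2]=[CH2:5])c1` run along its boat-shaped path, where does its transition state lie, and how high is the barrier?

Start from the reactant `[CH2:4]=[CH:7][O:9][CH2:5]/[CH:2]=[CH:8]\c1cccc(F)c1` as drawn. C8 carries the fluorophenyl ring and is joined to C2 by a double bond. C2 is joined to the methylene carbon C5, and C5 hangs on the ether oxygen O9. On the other side of O9 stands the vinyl group, C7 with its terminal methylene carbon C4. The six atoms C4, C7, O9, C5, C2 and C8 form a chain whose two ends are C4 and C8. In the product `[CH2:5]=[CH:2][C@H:8]([CH2:4][CH:7]=[O:9])c1cccc(F)c1` the bond C4-C8 forms and the bond O9-C5 breaks. C7-O9 rises to a double bond, which gives the aldehyde, and C5-C2 rises to a double bond, which gives the terminal vinyl group. C4-C7 drops to a single bond, and C2-C8 drops to a single bond. At the transition state the reacting atoms form a ring of six atoms in a boat shape.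

What would one expect from these structures alone? The forecaster reasoned that the conjugation of the styryl double bond with the arene would be given up as C8 turns tetrahedral, and that this should add to the cost. It reasoned that the aryl group could partly pay this back by spreading out the character that develops at C8. The forecaster expected the boat to cost somewhat more than a typical chair path of this rearrangement. On the sequence, the forecaster thought the carbon-oxygen bond to be the weaker and more polarised one, so its cleavage should run ahead of the making of the carbon-carbon bond. The forecaster judged that the saddle point should sit midway, since it thought the step only mildly exergonic with both changes in progress there. It expected a smooth path through one transition state with no shoulder.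

Now the path itself, from the reactant end. For all that comes, the level is B3LYP-D3(BJ)/def2-SVP in the gas phase and the energies are given in electronic energy, unless something else is named; a barrier is counted from the minimum at the reactant end of the path; by bond order is meant the Wiberg bond order in the IAO basis, by charge the IAO charge. Look at the two ends of the chain and at the ether bond where the stretch opens: at 1% of the stretch of the path in which the bonds change the electronic energy at B3LYP-D3(BJ)/def2-SVP in the gas phase is 17.3 kcal/mol above the minimum at the reactant end of the path, with C4-C8 at 2.81 Å (bond order 0.02), O9-C5 at 1.51 Å (0.86). The next thing to ask is where the top stands, and the transition state lies at 41% of the stretch of the path in which the bonds change. On that placement, the blind forecast that the transition state would be central holds: judged by how far the bond changes have come, the transition state is central. The height of the top comes out as a 33.4 kcal/mol barrier in electronic energy above the minimum at the reactant end of the path at B3LYP-D3(BJ)/def2-SVP in the gas phase. A second level on the same geometries yields a 40.5 kcal/mol barrier in electronic energy above the minimum at the reactant end of the path at ωB97M-V/def2-TZVP//B3LYP-D3(BJ)/def2-SVP in the gas phase. The blind forecast of 31.0 kcal/mol for the barrier in electronic energy above the minimum at the reactant end of the path at B3LYP-D3(BJ)/def2-SVP in the gas phase was 2.4 kcal/mol too low.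

Which of the two bonds has come further at the top? There, at the transition state, C4-C8 is less advanced than O9-C5. Over the whole path, O9-C5 reaches half of its change at 32% of the stretch of the path in which the bonds change, and C4-C8 reaches half of its change at 59% of that stretch. Turning to the sequence: the blind forecast that O9-C5 would change before C4-C8 along the path holds: along the path C4-C8 lags behind O9-C5. Beyond the top, look again at the same two distances on the product side: at 76% of the stretch of the path in which the bonds change the electronic energy at B3LYP-D3(BJ)/def2-SVP in the gas phase is 21.6 kcal/mol above the minimum at the reactant end of the path, with C4-C8 at 2.04 Å (bond order 0.68), O9-C5 at 2.37 Å (0.07). As for the form of the profile, the blind forecast that the path would run in one stage holds: the path has a single stage.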